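Right, eyes on the board, please. Start with the bonds: in `O=[C:9]=[CH:6]Br.O=[N+]([O-])c1cccc([CH:7]=[O:5])c1>>O=[N+]([O-])c1cccc([C@H:7]2[C@H:6](Br)[C:9](=O)[O:5]2)c1`, C6-C7 and C9-O5 have to be made, while C6-C9 and C7-O5 each drop to a single bond. As drawn, from left to right, this step is a [2+2] cycloaddition of a ketene with a carbonyl compound to a beta-lactone.

Read the drawing with me. Where is the bromine? On C6, the ketene carbon that bears a hydrogen, and C6 keeps that bromine in the product. What does C7 bring along? A benzene ring with a nitro group on it, and that ring stays on C7 on both sides of the arrow. And C9? It keeps the oxygen it came with and gains O5 as a second one. What does the new molecule contain? It contains a four-membered ring.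

Now for what the drawing leaves open. How high is the barrier of this step? From which point do you count it? And does the number stay put when you change the way the energy is worked out, or the surroundings of the molecules?

Before any number, the ground rules: what follows is electronic energy at ωB97M-V/def2-TZVP on geometries from B3LYP-D3(BJ)/def2-SVP in the gas phase wherever nothing else is named, with each barrier counted from the separated molecules. How high is it, then? For this step the calculation gives a barrier in electronic energy above the separated molecules at ωB97M-V/def2-TZVP//B3LYP-D3(BJ)/def2-SVP in the gas phase that comes to 18.7 kcal/mol.

That is one number for one saddle point, and you must ask what it is measured from. The path here starts from a minimum, the complex of the two partners, and that minimum is a starting point of its own. Same saddle point, other zero, and you read a barrier in electronic energy above the complex of the two partners at ωB97M-V/def2-TZVP//B3LYP-D3(BJ)/def2-SVP in the gas phase that comes to 23.6 kcal/mol. How far apart do the two zeros lie? Counted from the complex of the two partners the barrier in electronic energy at B3LYP-D3(BJ)/def2-SVP in the gas phase is 6.8 kcal/mol higher than counted from the separated molecules. One caution: in a basis of this size each partner borrows the other's basis functions once the two are close, which lowers the complex and the transition state by a few kcal/mol against the separated molecules (basis-set superposition).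

Keep the structures as they are now, and change only the method behind the energy. What do you get? On the geometries optimised at B3LYP-D3(BJ)/def2-SVP, the saddle point's and those of the minima on both sides, the barrier in electronic energy above the separated molecules in the gas phase comes to 12.1 kcal/mol at B3LYP-D3(BJ)/def2-SVP, 10.3 kcal/mol at PBE0-D3(BJ)/def2-SVP, 17.5 kcal/mol at ωB97X-D/def2-SVP, 19.4 kcal/mol at ωB97X-D/def2-TZVP and 18.7 kcal/mol at ωB97M-V/def2-TZVP. Take each against the geometry's own level, one at a time. Going from B3LYP-D3(BJ)/def2-SVP to PBE0-D3(BJ)/def2-SVP//B3LYP-D3(BJ)/def2-SVP, in electronic energy in the gas phase, lowers the barrier, counted from the separated molecules, by 1.7 kcal/mol. Now the next one. Going from B3LYP-D3(BJ)/def2-SVP to ωB97X-D/def2-SVP//B3LYP-D3(BJ)/def2-SVP, in electronic energy in the gas phase, raises the barrier, counted from the separated molecules, by 5.4 kcal/mol. And the third shift? Going from B3LYP-D3(BJ)/def2-SVP to ωB97X-D/def2-TZVP//B3LYP-D3(BJ)/def2-SVP, in electronic energy in the gas phase, raises the barrier, counted from the separated molecules, by 7.3 kcal/mol.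

Now wrap the molecules in a continuum. What does that do to the barrier? Here are three cases, one at a time. First case: going from the gas phase to a conductor-like polarizable continuum model of acetonitrile at B3LYP-D3(BJ)/def2-SVP, in electronic energy, lowers the barrier, counted from the separated molecules, by 2.3 kcal/mol. Second case: going from the gas phase to the SMD (solvation model based on density) continuum model of acetonitrile at B3LYP-D3(BJ)/def2-SVP, in electronic energy, lowers the barrier, counted from the separated molecules, by 3.3 kcal/mol. Third case: going from the gas phase to the SMD (solvation model based on density) continuum model of toluene at B3LYP-D3(BJ)/def2-SVP, in electronic energy, lowers the barrier, counted from the separated molecules, by 1.2 kcal/mol.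

Where does the step lead, then? It leads to the four-membered ring you read off the drawing. The step has a reaction energy in electronic energy between the minima at the two ends of the path at B3LYP-D3(BJ)/def2-SVP in the gas phase that comes to -24.8 kcal/mol. It also has a reaction energy in electronic energy between the minima at the two ends of the path at ωB97M-V/def2-TZVP//B3LYP-D3(BJ)/def2-SVP in the gas phase that comes to -28.3 kcal/mol.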